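Question: for the fragmentation `O=[N:4][O:7][CH2:8][CH3:1]>>[O:7]=[CH2:8].O=[N:4][CH3:1]`, what would a reader of the bare structures say about the saddle point and the barrier, and what does the calculation say?

The forecaster could see the drawn structures, the list of changing bonds and the setting of the calculation. It could see no energy, no length and no bond order. The reactant is `O=[N:4][O:7][CH2:8][CH3:1]`, and the products are `[O:7]=[CH2:8]` and `O=[N:4][CH3:1]`. Between these pictures C1-N4 forms, while C8-C1 breaks and O7-N4 breaks. C8-O7 rises to a double bond. The reacting atoms C1, C8, O7 and N4 form a ring of four atoms at the transition state.

The forecaster reasoned that the methyl group has to leave one carbon and bind to nitrogen within that small ring. It argued that the migrating carbon has a single orbital to offer and would have to bind both partners at once. It thought that no lone pair and no pi system would ease this shift. The forecaster concluded that the barrier should be large. The forecaster judged the nitroso product to be rich in energy, and it reasoned that the new bond to nitrogen would be weaker than the carbon-carbon bond it replaces. The forecaster inferred that the transition state should be late. It expected the breaking carbon-carbon bond to be strongly stretched there. The forming bond to nitrogen was expected to be the somewhat longer of the two, since the forecaster pictured nitrogen binding the methyl group weakly at that stage.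

Bond orders (Wiberg, IAO basis) and IAO charges are ours, at B3LYP-D3(BJ)/def2-SVP on the geometries of the RGD1 data set. The saddle point and the energies are that set's own: electronic energies at B3LYP-D3/TZVP in the gas phase, each side as the set optimised it, each molecule on its own. The set assigned the saddle point to this reaction with a trained classifier, and it reports no path followed from it at a DFT level.

The geometry comes before the energies. For the forming bond the optimised saddle point has C1-N4 measuring 2.18 Å at the transition state. On this distance, the forecast of 2.15 Å for C1-N4 came out 0.03 Å too short, which counts as a hit. The breaking carbon-carbon bond appears as C8-C1 measuring 2.16 Å. The forecast of 2.05 Å for C8-C1 came out 0.11 Å too short, which counts as a hit. The third changing distance in the ring is O7-N4 measuring 1.96 Å.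

The bond orders tell how much bonding each contact holds at these distances. The methyl carbon is held by C1-N4 with a bond order of 0.40 and C8-C1 with a bond order of 0.41. The other two ring bonds are O7-N4 with a bond order of 0.36 and C8-O7 with a bond order of 1.44. Expressed as shares of each bond's change, C1-N4 has made 39% of its change in bond order, and C8-C1 has made 60% of its change in bond order. For the bond between oxygen and nitrogen, O7-N4 has made 67% of its change in bond order. Comparing the bonds at the methyl carbon, C8-C1 is further along than C1-N4 at the transition state. On average the three forming and breaking bonds stand at 55% of their change in bond order at the transition state, and the calculation adds a synchronicity of 0.85 at the transition state. Regarding the position of the saddle point between the two sides, the blind forecast that the transition state would be late does not hold: this is a central transition state.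

The energies remain. The two sides are separated by a 16.6 kcal/mol reaction energy. The back reaction faces a reverse barrier of 43.3 kcal/mol above the separate products. In the forward direction the computed result is a 59.9 kcal/mol barrier above the reactant. As to this height, the blind forecast of 62.0 kcal/mol for the barrier came out 2.1 kcal/mol too high.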